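I start from the drawing: `C[C:8]1=[CH:2][CH:6]=[CH:7][C@:1]1(C)[CH:4]=O>>C[C@@:8]1([CH:4]=O)[CH:2]=[CH:6][CH:7]=[C:1]1C`. C1 is a saturated ring carbon. It carries a methyl group and the formyl group, whose carbon is C4. C8 is its neighbour in the ring, and C8 carries the other methyl group. On its far side C1 is bonded to C7, which bears only hydrogen. The ring has five carbons: C1, C8, C2, C6 and C7. On the left the double bonds are C8-C2 and C6-C7. On the right C4 is bonded to C8, and the double bonds are C2-C6 and C1-C7. I commit to that reading: C4-C1 breaks and C4-C8 forms. C8-C2 and C6-C7 each drop to a single bond, while C2-C6 and C1-C7 each rise to a double bond.

The step drawn here, read from left to right, is a [1,5]-sigmatropic shift of an acyl group around a cyclopentadiene ring. The two sides of this step are mirror images of one molecule, which a drawing without stereo marks does not show: the step is degenerate.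

Now, what could be anticipated from the structures alone? The forecaster reasoned that the two sides differed only in the sense of the stereocentre, so their energies should be equal. The forecaster judged C4 a good migrating atom because the carbonyl pi system could interact with the diene termini at the saddle point. It reasoned that this interaction should stabilise the partly formed and partly broken bonds. The forecaster thought that the ring should already hold C4 close to C8.

I need a height now, so I fix my terms. What follows is electronic energy at ωB97M-V/def2-TZVP on geometries from B3LYP-D3(BJ)/def2-SVP in the gas phase wherever nothing else is named, with each barrier counted from the reactant at its lowest located minimum. The calculation gives a barrier of 14.2 kcal/mol in electronic energy above the reactant at its lowest located minimum at ωB97M-V/def2-TZVP//B3LYP-D3(BJ)/def2-SVP in the gas phase. On the height of the climb, the blind forecast of 23.0 kcal/mol for the barrier in electronic energy above the reactant at its lowest located minimum at ωB97M-V/def2-TZVP//B3LYP-D3(BJ)/def2-SVP in the gas phase lies 8.8 kcal/mol over the calculated value.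

I now change the method. With the saddle point and the minima on both sides kept as optimised at B3LYP-D3(BJ)/def2-SVP, the barrier in electronic energy above the reactant at its lowest located minimum in the gas phase comes to 13.4 kcal/mol at B3LYP-D3(BJ)/def2-SVP, 13.4 kcal/mol at B3LYP-D3(BJ)/6-31G(d), 12.6 kcal/mol at M06-2X/def2-TZVP, 14.5 kcal/mol at ωB97X-D/6-311+G(d,p) and 14.2 kcal/mol at ωB97M-V/def2-TZVP. Next I check each one against the level that made the geometries. Staying with the same functional, set against B3LYP-D3(BJ)/def2-SVP, B3LYP-D3(BJ)/6-31G(d)//B3LYP-D3(BJ)/def2-SVP moves the barrier, counted from the reactant at its lowest located minimum, by 0.0 kcal/mol, which counts as about the same, both in electronic energy in the gas phase. I try a second functional, and set against B3LYP-D3(BJ)/def2-SVP, M06-2X/def2-TZVP//B3LYP-D3(BJ)/def2-SVP moves the barrier, counted from the reactant at its lowest located minimum, by 0.8 kcal/mol, which counts as about the same, both in electronic energy in the gas phase. With a third functional, set against B3LYP-D3(BJ)/def2-SVP, ωB97X-D/6-311+G(d,p)//B3LYP-D3(BJ)/def2-SVP raises the barrier, counted from the reactant at its lowest located minimum, by 1.1 kcal/mol, both in electronic energy in the gas phase.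

I add a solvent last. Going from the gas phase to a conductor-like polarizable continuum model of toluene at B3LYP-D3(BJ)/def2-SVP, in electronic energy, moves the barrier, counted from the reactant at its lowest located minimum, by 0.4 kcal/mol, which counts as about the same. Next, going from the gas phase to the SMD (solvation model based on density) continuum model of toluene at B3LYP-D3(BJ)/def2-SVP, in electronic energy, moves the barrier, counted from the reactant at its lowest located minimum, by 0.4 kcal/mol, which counts as about the same. Then I switch the solvent: going from the gas phase to a conductor-like polarizable continuum model of acetonitrile at B3LYP-D3(BJ)/def2-SVP, in electronic energy, moves the barrier, counted from the reactant at its lowest located minimum, by 0.7 kcal/mol, which counts as about the same. I swap the model once again: going from the gas phase to the SMD (solvation model based on density) continuum model of acetonitrile at B3LYP-D3(BJ)/def2-SVP, in electronic energy, moves the barrier, counted from the reactant at its lowest located minimum, by 0.8 kcal/mol, which counts as about the same.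

Where does the step lead? The path ends with a reaction energy in electronic energy between the minima at the two ends of the path at B3LYP-D3(BJ)/def2-SVP in the gas phase that comes to 0.0 kcal/mol. The calculation adds a reaction energy in electronic energy between the minima at the two ends of the path at ωB97M-V/def2-TZVP//B3LYP-D3(BJ)/def2-SVP in the gas phase that comes to 0.0 kcal/mol. I get a reaction energy in electronic energy between the separate, relaxed molecules of the two sides at ωB97M-V/def2-TZVP//B3LYP-D3(BJ)/def2-SVP in the gas phase that comes to 0.0 kcal/mol. The blind forecast of 0.0 kcal/mol for the reaction energy in electronic energy between the separate, relaxed molecules of the two sides at ωB97M-V/def2-TZVP//B3LYP-D3(BJ)/def2-SVP in the gas phase is exactly the calculated value and counts as a hit.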